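I read the drawing first: `N#C[C:1]1=[CH:10][CH:5]=[CH:8][CH2:6][S:2](=O)(=O)[CH2:4]1>>N#C[C:1](/[CH:10]=[CH:5]\[CH:8]=[CH2:6])=[CH2:4].O=[S:2]=O`. The sulfone sulfur S2 stands between two methylene carbons, C4 and C6. C4 is joined to C1, and C1 carries the cyano group. C6 is joined to C8. The ring has seven members. Its two double bonds are C1-C10 and C5-C8. Two bonds must break, C4-S2 and C6-S2. S2 leaves with its two oxygens. C6-C8, C5-C10 and C1-C4 each rise to a double bond. C8-C5 and C10-C1 each drop to a single bond.

As drawn, from left to right, this step is a cheletropic loss of sulfur dioxide from a 2,7-dihydrothiepine 1,1-dioxide to a hexa-1,3,5-triene whose middle double bond is cis along the chain.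

How hard should that be? The forecaster reasoned that the sulfone should be an excellent leaving fragment. It expected losing the two carbon-sulfur bonds to be comparatively cheap. The forecaster pictured one concerted transition state. It reasoned that conjugation developing in that transition state should ease the climb. It expected a barrier below that of a comparable five-membered ring. For the end of the step, the forecaster thought the cyano group should help the product through conjugation with the triene. It argued that trading two sigma bonds for one more pi bond and a sulfur-oxygen pi contribution should cost electronic energy. It expected the cis central double bond to weigh slightly against the product. The forecaster concluded that the reaction should be uphill in electronic energy.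

Now I need numbers. Barriers are counted from the reactant at its lowest located minimum; unless something else is named they are given in electronic energy, in the gas phase, at ωB97M-V/def2-TZVP//B3LYP-D3(BJ)/def2-SVP. Bare electronic energy comes first: the step faces a barrier in electronic energy above the reactant at its lowest located minimum at ωB97M-V/def2-TZVP//B3LYP-D3(BJ)/def2-SVP in the gas phase that comes to 36.9 kcal/mol. The blind forecast of 27.0 kcal/mol for the barrier in electronic energy above the reactant at its lowest located minimum at ωB97M-V/def2-TZVP//B3LYP-D3(BJ)/def2-SVP in the gas phase was 9.9 kcal/mol too low.

Next the step shows a barrier in electronic energy with zero-point energy above the reactant at its lowest located minimum at ωB97M-V/def2-TZVP//B3LYP-D3(BJ)/def2-SVP in the gas phase that comes to 34.0 kcal/mol. After that I have a barrier in enthalpy above the reactant at its lowest located minimum at ωB97M-V/def2-TZVP//B3LYP-D3(BJ)/def2-SVP in the gas phase that comes to 34.7 kcal/mol. The harmonic count gives a barrier in free energy (harmonic, 1 atm) above the reactant at its lowest located minimum at ωB97M-V/def2-TZVP//B3LYP-D3(BJ)/def2-SVP in the gas phase that comes to 31.8 kcal/mol.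

Low modes after Grimme means that each vibration's entropy lies between that of a harmonic oscillator and that of a free rotor, the softer the vibration the closer to the rotor, while zero-point energy and enthalpy stay harmonic. Applied to this step, that treatment yields a barrier in free energy (low modes after Grimme, 1 atm) above the reactant at its lowest located minimum at ωB97M-V/def2-TZVP//B3LYP-D3(BJ)/def2-SVP in the gas phase that comes to 32.6 kcal/mol.

The standard state is my last switch. The harmonic count now brings a barrier in free energy (harmonic, 1 M) above the reactant at its lowest located minimum at ωB97M-V/def2-TZVP//B3LYP-D3(BJ)/def2-SVP in the gas phase that comes to 31.8 kcal/mol. The Grimme count brings a barrier in free energy (low modes after Grimme, 1 M) above the reactant at its lowest located minimum at ωB97M-V/def2-TZVP//B3LYP-D3(BJ)/def2-SVP in the gas phase that comes to 32.6 kcal/mol.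

Now the zero of the count. A second start gives a barrier in electronic energy above the minimum at the reactant end of the path at ωB97M-V/def2-TZVP//B3LYP-D3(BJ)/def2-SVP in the gas phase that comes to 36.9 kcal/mol.

Where does the step lead? The path ends with a reaction energy in electronic energy between the minima at the two ends of the path at ωB97M-V/def2-TZVP//B3LYP-D3(BJ)/def2-SVP in the gas phase that comes to 20.9 kcal/mol. I also get a reaction energy in electronic energy between the minima at the two ends of the path at B3LYP-D3(BJ)/def2-SVP in the gas phase that comes to 11.9 kcal/mol. I finish with a reaction energy in electronic energy between the separate, relaxed molecules of the two sides at ωB97M-V/def2-TZVP//B3LYP-D3(BJ)/def2-SVP in the gas phase that comes to 19.5 kcal/mol. The blind forecast of 6.0 kcal/mol for the reaction energy in electronic energy between the separate, relaxed molecules of the two sides at ωB97M-V/def2-TZVP//B3LYP-D3(BJ)/def2-SVP in the gas phase was 13.5 kcal/mol too low.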